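Question: in `CC[C:6](=O)[CH2:4][CH2:7]C>>C[CH:7]=[CH2:4].CC[CH:6]=O`, what does it take to make C6-H7 and to break C7-H7 and C4-C6, and how high is the barrier of this step?

The bonds that change in this step: a carbon-hydrogen bond forms, a carbon-carbon bond breaks, a carbon-hydrogen bond breaks and a carbon-carbon single bond becomes a double bond; the members of its class, steps that start from one molecule, drawn from two public data sets and recomputed here, share this pattern. Membership goes by the changing bonds and by which of them share an atom, not by what else the molecule bears; the largest member has 10 non-hydrogen atoms.

The reactant `CC[C:6](=O)[CH2:4][CH2:7]C` is an open-chain ketone of six carbon atoms. Its carbonyl carbon C6 bears the oxygen, an ethyl group and the methylene carbon C4. C4 carries two hydrogens and links C6 to C7. C7 is a second methylene carbon: it bears a methyl group and two hydrogens, and one of these is H7. H7 and C6 thus stand on the two ends of the C4-C7 link, with C4 bonded to C6 and C7 bonded to H7. In the step, C6-H7 forms, C7-H7 breaks, C4-C6 breaks and C4-C7 rises to a double bond. Each of the four reacting atoms stands in two of the four changing bonds, and at the saddle point C4, C6, H7 and C7 form a ring of four atoms. One molecule gives two: propene `[CH2:4]=[CH:7]C`, with a terminal methylene carbon C4 doubly bonded to C7, and the aldehyde propanal `CC[CH:6]=O`, in which C6 now bears the former H7 where it bore C4.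

In this class one molecule passes through the saddle point; level, geometries and harmonic frequencies: B3LYP-D3(BJ)/def2-SVP, gas phase; both barriers count from the minimum at the reactant end of the path. The energy that vibrations keep at absolute zero, the zero-point energy, differs between starting point and saddle point: that difference is added to the electronic barrier. This step's barrier: 74.9 kcal/mol in electronic energy, 71.6 kcal/mol with zero-point energy; the correction is -3.3 kcal/mol. Among 270 steps of this class the correction runs from -5.7 kcal/mol to -2.9 kcal/mol in four cases of five, with -3.7 kcal/mol as its median; the step told here lies inside that range. The rule to carry over: electronic barrier less 3.7 kcal/mol gives the barrier with zero-point energy, within 2.0 kcal/mol for at least four in five counted steps. For this step the median correction gives 71.2 kcal/mol, the computed barrier 71.6 kcal/mol: a gap of 0.4 kcal/mol, inside the margin.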